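The drawn structures come first: `c1cccc(S[C@H]2c3cc(nc(Cl)c3[C@@H]3[N:5](CC[C@@H]3C2)CCC[CH2:2][Br:6])Cl)c1>>[CH2:2]1[N+:5]2(CC[C@H]3[C@@H]2c2c(nc(Cl)cc2[C@H](Sc2ccccc2)C3)Cl)CCC1.[Br-:6]`. N5 is a ring nitrogen with three carbons on it, and one of these is a ring carbon joined to the dichloropyridine ring. A four-carbon chain runs from N5, and its terminal methylene, C2, bears Br6.

As drawn, the step is a displacement of bromide by an amine of the same chain, which closes a ring.

What has to change? N5-C2 forms and C2-Br6 breaks. In the product N5 bears four carbons and a formal positive charge, and Br6 is bromide.

What can be said before any calculation? The forecaster reasoned that a neutral molecule becoming an ion pair must pay for its charge separation through the bond changes and the attraction within the pair. It reasoned that such a step should have a late transition state, with C2-Br6 strongly stretched and charge gathering on the leaving bromide. The forecaster expected N5-C2 to be fairly short at that transition state. The forecaster thought that the dichloropyridine ring would slightly weaken N5 as a nucleophile. The large framework should help to bear the developing charges, in the forecaster's view. From these factors the forecaster inferred one figure for the barrier and one length for each changing bond.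

What distances does the calculation supply? The optimised reactant has C2-Br6 measuring 1.95 Å at the path's start. The saddle point shows 2.03 Å for N5-C2 and 2.53 Å for C2-Br6 in the transition state. The forecast of 2.05 Å for N5-C2 lay 0.02 Å too long. On the bond to bromine, the forecast of 2.60 Å for C2-Br6 ended up 0.07 Å too long. The product has N5-C2 of length 1.52 Å at the product end of the path.

A distance alone leaves a question open: what bonding stands behind it? Wiberg bond orders stem from GFN2-xTB. The saddle point carries an N5-C2 bond order of 0.34 at the saddle point and a C2-Br6 bond order of 0.53.

Now the energy, and first what kind of number it will be. Here the measure is gas-phase electronic energy, from the starting minimum, unless said otherwise. The energies and structures were taken from the neural network potential OrbMol v2.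

How high does the barrier lie? The step requires a 27.0 kcal/mol barrier. The blind guess of 24.0 kcal/mol for the barrier ended up 3.0 kcal/mol too low. The barrier comes from one starting conformer.

One question remains: where does the step finish? The calculation returns a reaction energy of 4.3 kcal/mol from one end of the path to the other, with the products still together as an ion pair. The potential was built to copy ωB97M-V/def2-TZVPD. The reaction energy is uphill only because nothing solvates the ions in the gas phase: in a polar solvent such a ring closure runs downhill, to the ammonium salt.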